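Which groups sit on and next to the reacting atoms of `CC(=O)N(C)[C:1](/[CH:7]=[N:2]/C)=[N+:9]=[N-:8]>>CC(=O)N(C)[c:1]1[cH:7][n:2](C)[n:8][n:9]1`? C1 carries the diazo group, running through N9 to the terminal N8, with a positive formal charge on N9 and a negative one on N8. C1 also carries the amide nitrogen, which bears a methyl group and an acetyl group. Its third neighbour is C7, which has one hydrogen and is double-bonded to N2, and N2 bears a methyl group.

As drawn, from left to right, this step is a ring closure of an alpha-diazoimine to a 1,2,3-triazole.

Which atoms meet? N2 and N8 stand at the two ends of the chain N2, C7, C1, N9, N8, and N2-N8 forms.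

Which other drawn bonds change? N2-C7 and C1-N9 each drop to a single bond, and C7-C1 rises to a double bond.

What is new in the product? It holds a new five-membered ring. N2 now bears C7, N8 and its methyl group, and the formal charges on N9 and N8 are gone.

Gas phase, electronic energies, barriers from the reactant at its lowest located minimum; the geometries come from B3LYP-D3(BJ)/def2-SVP.

At B3LYP-D3(BJ)/def2-SVP this step's barrier is 7.0 kcal/mol, at B3LYP-D3(BJ)/def2-TZVP 7.7 kcal/mol: a move by +0.7 kcal/mol.

Among the 80 steps of its class computed alike the median move is +1.0 kcal/mol; between +0.5 kcal/mol and +1.3 kcal/mol lie eight of ten: this step lies inside that span.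

Add the class's median to a barrier at B3LYP-D3(BJ)/def2-SVP: in eight of ten or more of these steps the sum lay within 0.5 kcal/mol of the barrier at B3LYP-D3(BJ)/def2-TZVP; on a next step of the class allow for as much.

Taken as it is, this step's barrier at B3LYP-D3(BJ)/def2-SVP misses the one at B3LYP-D3(BJ)/def2-TZVP by 0.7 kcal/mol; the sum with the median, 8.0 kcal/mol, is 0.3 kcal/mol off, within the allowance.

This step is one of the 80 steps counted.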